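A: As drawn, `N(C(c1cc(ccc1)O)=O)c1cc(c[c:1]c1N(C(=O)c1cccc(O)c1)C[CH:8]=[CH2:5])F>>c1(C(=O)Nc2cc(F)c[c:1]3c2N(C[CH:8][CH2:5]3)C(c2cc(ccc2)O)=O)cc(ccc1)O`. C1 is the aryl radical centre. On one side it has a ring carbon with a hydrogen, and the carbon beyond that bears the fluorine. On the other side stands the ring carbon bearing a tertiary amide nitrogen. That nitrogen carries a hydroxybenzoyl group and the allyl group, whose internal alkene carbon is C8 and whose terminal methylene is C5. The next ring carbon bears the nitrogen of a second amide.

B: Which bonds change?

A: C5-C1 forms, and C5-C8 becomes a single bond. No bond breaks as drawn. In the product the unpaired electron sits on C8.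

A: As drawn, the step is a closure of a six-membered ring by an aryl radical on an allyl group.

B: How far apart are C5 and C1 in the transition state, and how much has the alkene bond stretched there?

A: The calculation yields C5-C1 measuring 2.34 Å in the transition structure, beside C5-C8 measuring 1.34 Å at the saddle.

B: What are those lengths to be read against?

A: For the alkene bond there is C5-C8 at 1.32 Å at the reactant end of the path, against C5-C8 at 1.49 Å at the end of the path. The new bond shows C5-C1 of length 1.51 Å at the product end of the path.

B: How high is the climb?

A: For the energies, counting starts at the minimum at the start of the path, with gas-phase free energy (Grimme's treatment of low modes, 1 atm and 298 K). The neural network potential OrbMol v2 provided the geometries and energies. The step has a 4.4 kcal/mol barrier. The path was followed from one initial conformer.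

B: And where does it finish?

A: It comes with a reaction energy of -38.9 kcal/mol, from start to end of the path. The potential stands in for ωB97M-V/def2-TZVPD.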